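`C/[N:5]=[N+:8](\C)[N-:4]C(=O)C(F)(F)F.C[CH:1]=[CH2:7]>>C[N:5]1[N:8](C)[N:4](C(=O)C(F)(F)F)[CH2:7][C@H:1]1C`

`C/[N:5]=[N+:8](\C)[N-:4]C(=O)C(F)(F)F.N#CC[CH:1]=[CH2:7]>>C[N:5]1[N:8](C)[N:4](C(=O)C(F)(F)F)[CH2:7][C@H:1]1CC#N`

The two reactions drawn here belong to one class: read from left to right, each is a 1,3-dipolar cycloaddition of an azimine to an alkene.

The single change between the two structures lies on C1 of the alkene: the methyl member carries a methyl group there, and the cyanomethyl member carries a cyanomethyl group, a methylene bearing a cyano group. C1 is the substituted alkene carbon, and C7 is the methylene end of the same double bond. The other partner is one and the same azimine in both reactions, a chain of three nitrogens. N5, at one end, bears a methyl group and is drawn doubly bonded to the central N8, which bears a methyl group of its own and the formal positive charge. N4, at the other end, bears the formal negative charge and a trifluoroacetyl group. In both members two new bonds form, N5-C1 and N4-C7, and no bond breaks as drawn. N5-N8 drops to a single bond, and C1-C7 drops to a single bond. The group that is changed thus sits directly on an atom that gains a bond, C1, the partner of N5. In the cyanomethyl member the cyano group stands one carbon away from that atom and is drawn alike on both sides of the arrow. Each product is a saturated five-membered ring of three nitrogens and two carbons, with no formal charges. In that ring, N4 is bonded to C7 and N5 to C1, and the trifluoroacetyl group stays on N4.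

For either member a barrier is the height above the separated molecules; the geometries come from B3LYP-D3(BJ)/def2-SVP for both kinds of energy, the harmonic frequencies from the same level; the level and the medium stay the same throughout: B3LYP-D3(BJ)/def2-SVP, in the gas phase; at 1.0 kcal/mol or less a gap counts as too close to call; 298.15 K and 1 atm, ideal gas, are the conditions of the free energies; two freely moving molecules have become one body at the saddle point, which trades translation and rotation for vibration, and the free energy counts this trade where the electronic energy does not. Each member's transition state is the endo one; the exo paths are not compared here. For the methyl member the barrier in electronic energy is 6.2 kcal/mol, for the cyanomethyl member it is 4.5 kcal/mol: the two lie 1.7 kcal/mol apart, and the cyanomethyl member has the lower barrier. In free energy, the methyl member has a barrier of 22.0 kcal/mol and the cyanomethyl member one of 21.0 kcal/mol; at 1.0 kcal/mol apart the two are too close to call. The change from electronic energy to free energy moves the methyl member's barrier by +15.8 kcal/mol and the cyanomethyl member's by +16.5 kcal/mol; with its sign, as the cyanomethyl member's barrier less the methyl member's, the gap reads -1.7 kcal/mol and then -1.0 kcal/mol: a move of 0.7 kcal/mol. For the 192 pairs counted in this class, which 165 reactions make up, a single barrier moves by a median of 15.6 kcal/mol, the gap of a pair by a median of 0.5 kcal/mol, signs left aside; eight of ten gaps stay within 0.9 kcal/mol; where the gap is called in electronic energy, in 120 pairs, the order holds in free energy in 101, turns in none and is too close to call in 19; this pair is one of those counted. Turning to a further pair of the class, the estimate of the gap in free energy is the gap in electronic energy, to within 0.9 kcal/mol in eight cases of ten; the barriers themselves move at least twice as far: 15.6 kcal/mol in the median against 0.5 kcal/mol; what is counted is what the change of the kind of energy does to a pair's gap, not the error of the harmonic treatment. For this pair the gap's move is 0.7 kcal/mol: within the 0.9 kcal/mol that covers eight cases of ten; the pair's order, called in electronic energy, comes too close to call in free energy.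

How often such an estimate holds was counted on some computed cases of the class; for further cases it may hold less often.

Outside that comparison, on the same geometries, the more reliable ωB97M-V/def2-TZVP gives electronic barriers of 15.0 kcal/mol for the methyl member and 14.0 kcal/mol for the cyanomethyl member.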